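`[CH:8]#[N+:4][O-:5].CC[C:1](C(F)(F)F)=[O:3]`

What happens when these two molecules meet, and how high is the climb?

Start with the ring of five atoms in which the bonds change, C8, N4, O5, C1 and O3, and with the reaction as drawn: `[CH:8]#[N+:4][O-:5].CC[C:1](C(F)(F)F)=[O:3]>>CC[C@:1]1(C(F)(F)F)[O:5][N:4]=[CH:8][O:3]1`. The step drawn here, read from left to right, is a 1,3-dipolar cycloaddition of a nitrile oxide to a carbonyl group. Partner A is `[CH:8]#[N+:4][O-:5]`, which bears N4, O5 and C8, and partner B is `CC[C:1](=[O:3])C(F)(F)F`, which bears C1 and O3.

Read the two sides against each other. Two bonds form, C8-O3 and O5-C1, and they join the two partners at both ends of the ring. O3-C1 drops to a single bond. C8-N4, drawn triple in partner A, is drawn double in the product. N4-O5 is drawn single on both sides. C8 carries one hydrogen, and C1 carries an ethyl group and a trifluoromethyl group.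

Three things stay open from the drawing. How far has each new bond come at the transition state? Which partner gives electrons? What does it cost to bend each partner into shape?

Before we answer, a word on terms: the charges are IAO charges and the bond orders are of Wiberg's kind, in the IAO basis, at B3LYP-D3(BJ)/def2-SVP. Now take the saddle point itself, where the optimised structure has lengths of 1.97 Å for C8-O3 and 2.11 Å for O5-C1 at the transition state. The path ends with C8-O3 at 1.35 Å at the product end of the path and O5-C1 at 1.43 Å. How far along is that in bond order? C8-O3 has made 30% of its change in bond order at the transition state, and O5-C1 has made 30% of its change in bond order. O5-C1 and C8-O3 are about equally far along at the transition state. The other three bonds of the ring show a bond order of 2.21 for C8-N4 at the transition state, a bond order of 1.56 for O3-C1 and a bond order of 1.33 for N4-O5. The saddle point is early, and along the path the bonds change in one stage.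

The flow of electrons between the partners comes next: partner A has given up 0.09 e of charge at the transition state, and partner B has taken up 0.09 e of charge at the transition state.

For the energies, unless the sentence names something else, read every energy as free energy (harmonic, 1 M) at M06-2X/def2-TZVP on geometries from B3LYP-D3(BJ)/def2-SVP in the gas phase and every barrier as measured from the separated molecules. How high is the climb to this saddle point? The calculation gives a barrier that comes to 26.6 kcal/mol above the separated molecules, in free energy (harmonic, 1 M) at M06-2X/def2-TZVP//B3LYP-D3(BJ)/def2-SVP in the gas phase.

Back to the cost of bending the partners: the 25.2 kcal/mol of electronic energy to distort partner A, the 6.7 kcal/mol of electronic energy to distort partner B and the electronic interaction energy of -21.9 kcal/mol between them add up to the barrier of 10.0 kcal/mol in electronic energy above the separated molecules at B3LYP-D3(BJ)/def2-SVP in the gas phase.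

And where does the step end? The reaction closes with a -24.6 kcal/mol reaction energy between the separate, relaxed molecules of the two sides, in free energy (harmonic, 1 M) at M06-2X/def2-TZVP//B3LYP-D3(BJ)/def2-SVP in the gas phase.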